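`C[C:9]1(C)[O:1][CH:3]=[C:8]1C(=O)C(F)(F)F>>C[C:9](C)=[C:8](C(=O)C(F)(F)F)[CH:3]=[O:1]`

`C[C:9]1(C)[O:1][CH:3]=[C:8]1c1ccc(C#N)cc1>>C[C:9](C)=[C:8](c1ccc(C#N)cc1)[CH:3]=[O:1]`

The pair shown is made of two reactions of a single class: from left to right as drawn, a four-electron ring opening of a 2H-oxete each time.

One group separates the two reactions: the trifluoroacetyl member has a trifluoroacetyl group in the place where the 4-cyanophenyl member has a 4-cyanophenyl group. Each left-hand side is a single molecule built on a four-membered ring of one oxygen and three carbon atoms. That ring runs from O1 to C3, from C3 to C8, from C8 to C9 and from C9 back to O1, with a double bond between C3 and C8 and two methyl groups on C9. Each right-hand side is a single molecule without that ring, and in it C3 is an aldehyde carbon. The same bonds change in both members. O1-C9 breaks. O1-C3 rises to a double bond, C8-C9 rises to a double bond, and C3-C8 drops to a single bond. No pair of these atoms that is unbonded on the left is bonded on the right. The changed group sits on C8 on each side, directly on an atom whose bonds change: a ring atom on the left, an atom of the open chain on the right.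

Lower means more negative or less positive, and a lower member is named only where the two differ by more than 1.0 kcal/mol; reactants and products keep the structures optimised at B3LYP-D3(BJ)/def2-SVP, where their harmonic frequencies are computed as well; the four reaction energies are computed at B3LYP-D3(BJ)/def2-SVP for the gas phase; right-hand side less left-hand side, taken between the reactant and the product, each at its lowest located minimum: that is either member's reaction energy; zero-point correction means adding, for each molecule, the energy that its harmonic vibrations keep at absolute zero.

Taken in electronic energy, the reaction energy is -13.3 kcal/mol in the trifluoroacetyl member's case and -17.8 kcal/mol in the 4-cyanophenyl member's; the 4-cyanophenyl member's reaction energy is the lower of the two, by 4.5 kcal/mol.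

The trifluoroacetyl member's reaction energy in the zero-point-corrected energy amounts to -14.2 kcal/mol, the 4-cyanophenyl member's to -18.7 kcal/mol; the 4-cyanophenyl member's reaction energy is the lower of the two, by 4.5 kcal/mol.

The difference, the 4-cyanophenyl member's reaction energy less the trifluoroacetyl member's, is what a formal exchange would cost or give: the 4-cyanophenyl member's reaction forwards together with the trifluoroacetyl member's backwards.

The trifluoroacetyl member's reaction energy shifts by -0.9 kcal/mol between electronic energy and the zero-point-corrected energy; the 4-cyanophenyl member's shifts by -0.9 kcal/mol; the difference is -4.5 kcal/mol both times: unchanged to the tenth.

In this class, where 368 pairs of 264 reactions are counted, the median sizes are 0.5 kcal/mol for the shift of a reaction energy and 0.1 kcal/mol for the change of a difference; in eight pairs out of ten the change stays at 0.3 kcal/mol or less; ranking is possible in electronic energy for 303 pairs: in the zero-point-corrected energy the ranking comes out the same in 298, opposite in none, too close to call in 5; this pair is part of that count.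

If the pair is a new one of this class, take the difference in the zero-point-corrected energy to be its value in electronic energy: within 0.3 kcal/mol of that value eight times out of ten; of the 303 ranked pairs the ranking survives in 298; one reaction energy alone shifts by 0.5 kcal/mol in the median, at least double the 0.1 kcal/mol of a difference; the counts compare one setting with the other and give no verdict on the harmonic treatment.

In this pair the difference is the same to the tenth at both settings, within the rule's 0.3 kcal/mol; the 4-cyanophenyl member stays the lower member, in electronic energy and in the zero-point-corrected energy.

How often such an estimate holds was counted on some computed cases of the class; for further cases it may hold less often.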